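Which bonds between the labelled atoms have to be made, which have to lose a bond order, and what stands at each reacting atom in `C[C:3](C)=[C:2]=O.CC(C(C)C)=[C:6]=[O:8]>>C/C(C(C)C)=[C:6]1/[C:3](C)(C)[C:2](=O)[O:8]1`?

The step drawn here, read from left to right, is a [2+2] cycloaddition of two ketenes to a 4-alkylidene beta-lactone (the diketene type).

Two bonds form: C3-C6 and C2-O8. No drawn bond breaks outright. C3-C2 drops to a single bond, and C6-O8 drops to a single bond.

One molecule, `C[C:3](C)=[C:2]=O`, is a ketene with two methyl groups on C3. C3 is joined by a double bond to C2, and C2 carries a double bond to an unlabelled oxygen atom. The other molecule, `CC(=[C:6]=[O:8])C(C)C`, is a ketene as well. Its C6 carries a double bond to O8 and another double bond to an unlabelled carbon atom, and that carbon bears a methyl group and an isopropyl group. None of the four labelled atoms carries a hydrogen atom.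

From the one ketene, the carbon-carbon double bond C3-C2 takes part in the reaction; from the other, the carbon-oxygen double bond C6-O8 does. The double bond between C6 and its unlabelled carbon stands on neither side of the change, and the same goes for the double bond between C2 and its unlabelled oxygen.

The product, `C/C(=[C:6]1\[O:8][C:2](=O)[C:3]1(C)C)C(C)C`, holds a new four-membered ring of C6, C3, C2 and O8. C3 now bears two methyl groups and two ring bonds, C2 is the carbonyl carbon of the ring, and C6 carries the alkylidene group with its methyl and isopropyl groups.

In this class two molecules meet at the saddle point; level, geometries and harmonic frequencies: B3LYP-D3(BJ)/def2-SVP, gas phase; both barriers count from the separated molecules. The energy that vibrations keep at absolute zero, the zero-point energy, differs between starting point and saddle point: that difference is added. In electronic energy 22.1 kcal/mol, with zero-point energy 23.3 kcal/mol: this reaction's correction comes to +1.2 kcal/mol. In the 272 reactions counted for this class the median correction is +1.3 kcal/mol, four in five from +0.8 kcal/mol to +1.9 kcal/mol. What to try on a further reaction of the class: add 1.3 kcal/mol, allow a margin of 0.6 kcal/mol; at least four cases in five stayed inside that. This reaction's own sum, 23.4 kcal/mol, misses the computed 23.3 kcal/mol by 0.1 kcal/mol: inside the margin.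

How often such an estimate holds was counted on some computed cases of the class; for further cases it may hold less often.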